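`C[C:5]1=[CH:1][CH2:9][S:7](=O)(=O)[CH2:6][CH:10]=[C:4]1C(F)F>>C/[C:5]([CH:1]=[CH2:9])=[C:4](\C(F)F)[CH:10]=[CH2:6].O=[S:7]=O`

`C[C:5]1=[CH:1][CH2:9][S:7](=O)(=O)[CH2:6][CH:10]=[C:4]1c1cccc(F)c1>>C/[C:5]([CH:1]=[CH2:9])=[C:4](\c1cccc(F)c1)[CH:10]=[CH2:6].O=[S:7]=O`

One class holds both reactions shown: taken from left to right as drawn, either one is a cheletropic loss of sulfur dioxide from a 2,7-dihydrothiepine 1,1-dioxide to a hexa-1,3,5-triene whose middle double bond is cis along the chain.

One change between the two structures: the group on C4, difluoromethyl in the difluoromethyl member and 3-fluorophenyl in the 3-fluorophenyl member. The rest of the drawing is common to both members, so one account does for the pair. Left-hand side: one molecule, a seven-membered ring with a single sulfur atom in it, and that sulfur carries two oxygens. In this ring S7 is bonded to the methylene carbons C9 and C6, and C1-C5 and C4-C10 are drawn as double bonds. Right-hand side: two molecules, an open-chain triene and sulfur dioxide, which holds S7 and its two oxygens. The chain of the triene runs C9, C1, C5, C4, C10, C6. C9-S7 breaks and C6-S7 breaks, and the ring is gone. No pair of atoms is newly bonded. C9-C1 rises to a double bond, C5-C4 rises to a double bond, and C10-C6 rises to a double bond; C1-C5 drops to a single bond, and C4-C10 drops to a single bond. On the left-hand side the changed group sits directly on C4, an atom whose bonds change, as C4 is an end of both C5-C4 and C4-C10. C4 is an end of neither broken bond: C10 and C6 stand between C4 and S7. On the right-hand side the group is still on C4, now a carbon of the middle double bond of the triene.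

A difference of 1.0 kcal/mol or less is too close to call; above that, the lower reaction energy is the more negative or less positive one; either member's reaction energy is a difference between the separate, relaxed molecules of the two sides: right-hand side less left-hand side; the four reaction energies are electronic energies, computed for the gas phase; the structures of reactants and products were optimised once, at B3LYP-D3(BJ)/def2-SVP, and both levels use them.

The difluoromethyl member has a reaction energy of 18.0 kcal/mol at B3LYP-D3(BJ)/def2-SVP, the 3-fluorophenyl member one of 16.5 kcal/mol; the 3-fluorophenyl member's reaction energy is the lower of the two, by 1.5 kcal/mol.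

At ωB97M-V/def2-TZVP the reaction energy of the difluoromethyl member is 26.3 kcal/mol and that of the 3-fluorophenyl member 24.0 kcal/mol; the 3-fluorophenyl member's reaction energy is the lower of the two, by 2.3 kcal/mol.

Run the 3-fluorophenyl member's reaction forwards and the difluoromethyl member's backwards, on paper: the energy of that exchange is the 3-fluorophenyl member's reaction energy less the difluoromethyl member's.

Putting ωB97M-V/def2-TZVP in place of B3LYP-D3(BJ)/def2-SVP shifts the difluoromethyl member's reaction energy by +8.3 kcal/mol and the 3-fluorophenyl member's by +7.5 kcal/mol; that takes the difference from -1.5 kcal/mol to -2.3 kcal/mol: a change of 0.8 kcal/mol.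

Within the class (128 counted pairs from 92 reactions), 0.5 kcal/mol is the median size of a difference's change, 7.9 kcal/mol that of a reaction energy's shift; in eight pairs out of ten the change is 1.0 kcal/mol or less; a lower member is named at B3LYP-D3(BJ)/def2-SVP in 82 pairs; at ωB97M-V/def2-TZVP that member stays lower in 66, gives way in none, and the call is too close in 16; that count includes this pair.

If a further pair from the class is to be judged, the difference at B3LYP-D3(BJ)/def2-SVP serves as the estimate at ωB97M-V/def2-TZVP, to within 1.0 kcal/mol eight times out of ten; the lower member stays the lower in 66 of 82 pairs that can be ranked; the 0.5 kcal/mol of a difference compares with 7.9 kcal/mol for a reaction energy on its own: at least double; the 1.0 kcal/mol reflects how the differences scatter, not how accurate either level is.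

Held against that rule, this pair's difference changes by 0.8 kcal/mol, within the rule's 1.0 kcal/mol; at B3LYP-D3(BJ)/def2-SVP as at ωB97M-V/def2-TZVP, the lower reaction energy belongs to the 3-fluorophenyl member.

How often such an estimate holds was counted on some computed cases of the class; for further cases it may hold less often.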